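Put yourself in the forecaster's seat. What can it see? The structures of the two molecules and the bonds that change, along with the level and the medium of the calculation. What can it not see? Any number at all: no energy, no length, no bond order. You start from the same drawing: `C[CH:9]=[N+:6]=[N-:2].C[C:8](C)=[CH:3]C1CCC1>>C[C@H:9]1[N:6]=[N:2][C@H:3](C2CCC2)[C:8]1(C)C`.

The step drawn here, read from left to right, is a 1,3-dipolar cycloaddition of a diazo compound to an alkene. Partner A is `C[CH:9]=[N+:6]=[N-:2]`, which bears N2, N6 and C9, and partner B is `C[C:8](C)=[CH:3]C1CCC1`, which bears C3 and C8.

Read the labels with me. In partner A the chain runs C9, N6, N2, with C9 carrying a methyl group and a hydrogen and N2 standing at the end. In partner B, C8 carries two methyl groups and C3 carries a cyclobutyl group and a hydrogen. Two bonds form, C9-C8 and N2-C3, and they close a five-membered ring made of C9, N6, N2, C3 and C8. In the drawing, C9-N6 drops to a single bond and C8-C3 drops to a single bond.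

What would a forecaster make of this? Take the two contacts. The forecaster reasoned that the alkyl groups would raise the occupied orbital of the double bond in partner B. It expected the main interaction to run from that orbital into the empty orbital of partner A, and it pictured that empty orbital as concentrated on N2. The forecaster argued that the occupied orbital would have its larger lobe on C3, the less substituted carbon. N2-C3 should then be the shorter contact at the transition state. The two methyl groups on C8 should keep C9-C8 longer.

How high a barrier would come of this? The forecaster reasoned that the barrier would pay for bending partner A and for pyramidalizing C3 and C8. It expected the forming bonds to offset that cost. It also expected the approach of the diazo carbon to the carbon with two methyl groups to add further cost. And the look of the transition state? The forecaster pictured both contacts as still long and the pi systems as partly disrupted. It concluded that the transition state would be central.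

Now to the calculation, and to what its energies mean: unless something else is named, an energy here is an electronic energy at PBE0-D3(BJ)/def2-TZVP on geometries from B3LYP-D3(BJ)/def2-SVP in the gas phase and a barrier is counted from the complex of the two partners. For this step the climb comes out as a barrier of 19.9 kcal/mol in electronic energy above the complex of the two partners at PBE0-D3(BJ)/def2-TZVP//B3LYP-D3(BJ)/def2-SVP in the gas phase. The blind forecast of 22.0 kcal/mol for the barrier in electronic energy above the complex of the two partners at PBE0-D3(BJ)/def2-TZVP//B3LYP-D3(BJ)/def2-SVP in the gas phase proved 2.1 kcal/mol too high. The step as a whole brings a -34.0 kcal/mol reaction energy in electronic energy between the minima at the two ends of the path at PBE0-D3(BJ)/def2-TZVP//B3LYP-D3(BJ)/def2-SVP in the gas phase. The path runs in one stage.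

Now the two contacts. How long is the one from the diazo carbon? The saddle point has C9-C8 at 2.29 Å at the transition state. The forecast of 2.40 Å for C9-C8 proved 0.11 Å too long, which counts as a hit. And the contact from the terminal nitrogen? The optimised structure there has N2-C3 at 2.27 Å. The forecast of 2.22 Å for N2-C3 proved 0.05 Å too short, which counts as a hit. For scale, the finished ring has C9-C8 at 1.55 Å at the product end of the path and N2-C3 at 1.49 Å.

How far have the bonds come by the saddle point? The charges are IAO charges and the bond orders are of Wiberg's kind, in the IAO basis, at B3LYP-D3(BJ)/def2-SVP. At that point the forming bonds show a bond order of 0.33 for C9-C8 at the transition state and a bond order of 0.30 for N2-C3. The two bonds drawn double that end up single carry a bond order of 1.27 for C9-N6 and a bond order of 1.52 for C8-C3. On average the two forming bonds stand at 33% of their change in bond order. The blind forecast that the transition state would be central does not hold: this is an early transition state.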